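`c1ccc(Oc2cc(-c3cc[c:1]([I:4])cc3)nc3ccccc23)cc1.[Cu:3]<-1([N:2]2CCCC2=O)<-[n]2c(cccc2)-c2cccc[n]21`

The organic partner is an aryl iodide, with iodine I4 bonded to carbon C1 of a benzene ring, and the step is `c1ccc(Oc2cc(-c3cc[c:1]([I:4])cc3)nc3ccccc23)cc1.[Cu:3]<-1([N:2]2CCCC2=O)<-[n]2c(cccc2)-c2cccc[n]21>>[Cu:3]<-1([N:2]2CCCC2=O)([I:4])(<-[n]2ccccc2-c2[n]1cccc2)[c:1]1ccc(-c2nc3ccccc3c(Oc3ccccc3)c2)cc1`. The position para to C1 carries a quinoline, joined through the carbon next to the quinoline nitrogen, and a phenoxy group sits on the nitrogen-containing ring of that quinoline. The ligands of Cu3 at the start include bipyridine and a deprotonated pyrrolidinone. Cu3 is bonded to N2, the ring nitrogen beside the carbonyl group, and bipyridine holds the metal through its ring nitrogens. Geometries and energies stem from OrbMol v2 (a neural network potential). The two molecules lie together as a single complex at the start. The aryl halide is not yet bound to Cu3 at the start, and its approach is part of the climb. What happens here is the cleavage of an aryl-halogen bond at a neutral copper complex, an oxidative addition. In the drawing Cu3-C1 and Cu3-I4 form while C1-I4 breaks.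

The forecaster had the structures, the type of step, the method and a remark on the start, but no number. The forecaster read Cu3 as an electron-rich copper centre, with bipyridine and the anionic N2 pushing density into the metal and raising its filled orbitals, and it judged the weak, polarisable C1-I4 bond an inviting target. It gave the quinoline para to C1 a mild withdrawing effect that lowered the sigma-antibonding orbital a little, and it set the remote phenoxy group aside. Against this it weighed the resistance of copper to the trivalent state, its tightly held d shell, the cost of bending the complex and of separating charge, and a loosely bound start that offered no credit towards the barrier. From these it judged the barrier substantial. It pictured the product as a trivalent copper species whose strong Cu3-C1 bond and moderate Cu3-I4 bond only partly repaid the lost carbon-iodine bond and the cost of oxidation, which placed the end uphill. It reasoned that an uphill step called for a late saddle point, with the bond from copper to C1 almost formed and the carbon-iodine bond clearly stretched beyond its normal length.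

OrbMol v2 approximates ωB97M-V/def2-TZVPD, and a small network taught at that level on like steps corrected its electronic energies. All three points were computed with paired spins, as a singlet. Values are gas-phase electronic energy, measured from the starting form. Reaching the top of the path demands a climb of 33.1 kcal/mol to the saddle point. The start is one located arrangement of the partners, in one conformer, which need not be the lowest. The second minimum sits 28.3 kcal/mol above the first.

C1-I4 measures 2.42 Å at the saddle point, against 2.09 Å before the step and 3.04 Å after the step. At the transition state Cu3-C1 is 2.06 Å, after the step 1.90 Å. At the transition state Cu3-I4 is 2.53 Å, after the step 2.49 Å. Cu3-N2 is 1.97 Å at the saddle and 1.90 Å after the step. At the saddle point the angle C1-Cu3-I4 is 63°, after the step 87°, and the angle N2-Cu3-C1 is 93° in the transition state and 85° after the step.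

On the barrier the forecaster gave 27.0 kcal/mol, which is 6.1 kcal/mol too low, and on the end minus the start the forecaster gave 12.0 kcal/mol, which is 16.3 kcal/mol too low. On Cu3-C1 at the saddle point the forecaster named 2.00 Å, which is 0.06 Å too short, and the guess of 2.42 Å for C1-I4 at the transition state met the computed value. One nitrogen of the chelating ligand is held only loosely by copper once this step has ended.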